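`C/[N:1]=[N+:7](\C)[N-:9]c1c(F)c(F)c(F)c(F)c1F.FC(F)(F)[C:6]#[CH:3]`

Which bonds have to be made and broken between N1, N9, C6 and C3 in `C/[N:1]=[N+:7](\C)[N-:9]c1c(F)c(F)c(F)c(F)c1F.FC(F)(F)[C:6]#[CH:3]>>C[N:1]1[N:7](C)[N:9](c2c(F)c(F)c(F)c(F)c2F)[CH:3]=[C:6]1C(F)(F)F`? As drawn, from left to right, this step is a 1,3-dipolar cycloaddition of an azimine to an alkyne.

Two bonds form: N1-C6 and N9-C3. Nothing is drawn as breaking outright. N1-N7, drawn double in the azimine, drops to a single bond, and C6-C3, drawn triple in the alkyne, drops to a double bond. N7-N9 is drawn single on both sides of the arrow.

What does the azimine bring to these bonds? In `C/[N:1]=[N+:7](\C)[N-:9]c1c(F)c(F)c(F)c(F)c1F` three nitrogens stand in a chain, N1, N7 and N9, with N7 in the middle. The formal positive charge is drawn on N7 and the formal negative charge on N9.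

Which groups sit on those nitrogens? N1 carries a methyl group, and N7 carries a methyl group of its own. N9 carries a pentafluorophenyl ring. All five remaining ring positions bear fluorine, so the ring carbon bound to N9 has a fluorine-bearing carbon on each side.

What does the alkyne bring? In `[CH:3]#[C:6]C(F)(F)F` the triple bond joins C6 and C3, and its two carbons are substituted differently. C3 bears a hydrogen. C6 bears the trifluoromethyl group, whose carbon holds three fluorines and stands directly next to C6.

Which end meets which? As drawn, N1, the methyl-bearing end of the chain, joins C6, the carbon with the trifluoromethyl group. N9, the end with the pentafluorophenyl ring, joins C3, the carbon with the hydrogen.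

What stands at the end of the step? In `C[N:1]1[C:6](C(F)(F)F)=[CH:3][N:9](c2c(F)c(F)c(F)c(F)c2F)[N:7]1C` a ring closes through N1, N7, N9, C3 and C6. Each nitrogen keeps its group and is drawn with three single bonds, and the product carries no formal charge. The double bond between C3 and C6 holds the hydrogen on one carbon and the trifluoromethyl group on the other.

Between these two ends lies a saddle point, where the reacting atoms form a ring of five atoms. How far along the path does it stand?

Energies are electronic, at B3LYP-D3(BJ)/def2-SVP in the gas phase, counted from the complex of the two partners; how far a bond has come means the share made of its change in Wiberg bond order between the path's two ends. The barrier comes to 15.6 kcal/mol, the reaction energy to -49.5 kcal/mol. At the saddle point N1-C6 measures 2.08 Å (bond order 0.36) and N9-C3 measures 2.19 Å (bond order 0.33).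

32%: so far, on the mean, the two forming bonds have come at the saddle point; over 158 steps of the class, computed alike, the median is 30%, and the middle eight tenths run from 28% to 32%: this step lies at the upper edge of that span, within a point of its end. Of these steps the half with a reaction energy of -51.5 kcal/mol or under has its saddle points at a median of 29%, the other half at 30%: within a point of each other: in this class the two halves do not part; this step is of the less downhill half. Three classes computed alike, in the order of their median reaction energies, each with that median and with the median of how far the bonds have come at its saddle points: this step's class, 158 steps: -51.5 kcal/mol, 30%; a [3,3]-sigmatropic rearrangement of an allylic cyanate or thiocyanate to an isocyanate or isothiocyanate, 162 steps: -29.8 kcal/mol, 38%; an ester pyrolysis (syn elimination of an acid from a carboxylic or carbonic ester), 54 steps: +9.6 kcal/mol, 53%. Eight of ten or more of the steps of this step's class keep within 2 points of its median; allow for as much on a next step of the class.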